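In `CC(=O)[N-:3]/[N+:8](C)=[N:4]/C1CC1.C[CH:9]=[CH2:1]>>CC(=O)[N:3]1[N:8](C)[N:4](C2CC2)[CH2:1][C@@H:9]1C`, N4-C1 forms, N3-C9 forms, N4-N8 drops to a single bond and C1-C9 drops to a single bond. The step drawn here, read from left to right, is a 1,3-dipolar cycloaddition of an azimine to an alkene. The azimine is an open chain of three nitrogen atoms, running N3, N8, N4. N3 carries the formal negative charge and an acetyl group, bonded to it through the carbonyl carbon. N8, the middle atom of the chain, carries the formal positive charge and a methyl group; it is joined to N3 by a single bond and to N4 by a double bond. N4, the far end of the chain, carries a cyclopropyl group, a three-membered carbon ring attached through one of its carbons. The alkene is propene. Its double bond joins C1, an unsubstituted methylene end with two hydrogens, to C9, which bears one hydrogen and a methyl group. The two end atoms of the azimine are the reacting nitrogen atoms: N3 pairs with the methyl-bearing carbon C9, and N4 pairs with the methylene end C1. The product is a neutral five-membered ring of N3, N8, N4, C1 and C9, a triazolidine, with no formal charge remaining. In this ring N3 bears the acetyl group and is bonded to C9, N8 bears its methyl group between two single bonds, and N4 bears the cyclopropyl group and is bonded to C1. C9 is a stereocentre, drawn with one configuration. Barriers from the separated molecules, in electronic energy, in the gas phase, on geometries optimised at B3LYP-D3(BJ)/def2-SVP. This step's numbers are for its endo transition state. Between B3LYP-D3(BJ)/def2-SVP and B3LYP-D3(BJ)/def2-TZVP this step's barrier moves by +5.5 kcal/mol: from 7.6 kcal/mol to 13.1 kcal/mol. Over 154 steps of the class, computed alike, that change has a median of +6.4 kcal/mol; its middle eight tenths run from +4.5 kcal/mol to +7.8 kcal/mol: this step lies inside that span. The barrier at B3LYP-D3(BJ)/def2-SVP with the class's median added came within 1.9 kcal/mol of the barrier at B3LYP-D3(BJ)/def2-TZVP in eight of ten or more of these steps: allow for as much on a next step of the class. For this step too the sum came within the allowance: 14.0 kcal/mol, 0.9 kcal/mol from its barrier at B3LYP-D3(BJ)/def2-TZVP.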